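Looking at `c1ccc([C@@H:9]2[CH:1]=[CH:2][CH2:3][N:5]=[N:8]2)nc1>>c1ccc(/[CH:9]=[CH:1]\[CH:2]=[CH2:3])nc1.[N:8]#[N:5]`, the left side has a six-membered side ring with one nitrogen on C9, joined through the ring carbon next to that nitrogen. C9 also carries one hydrogen and is a stereocentre as drawn. C3 is a plain methylene with two hydrogens and no further group. The ring that holds C9 and C3 in `C1=C[C@@H](c2ccccn2)N=NC1` has six atoms, four carbon and two nitrogen.

Walking round it: C9 is bonded to N8, N8 is double-bonded to N5, N5 is bonded to C3, C3 to C2, C2 is double-bonded to C1, and C1 closes back to C9. So the ring holds two double bonds, one between the nitrogens and one between C1 and C2, with C9 and C3 as the links between them. Each of those two carbons holds one nitrogen, and they differ in what else they carry: the side ring on C9, only hydrogens on C3.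

Now the right side. N5 and N8 leave as `N#N`, so the ring has to give up both of its carbon-nitrogen bonds, and no new link between separate atoms is drawn. What stays is the open chain of C9, C1, C2 and C3 in `[CH2:3]=[CH:2]/[CH:1]=[CH:9]\c1ccccn1`, a diene with its double bonds at the two ends of the chain, where the ring had one in the middle. The stereocentre at C9 is gone, and the side ring now stands directly on a double bond, cis to C2 as drawn. No bond inside the side ring is among those that change.

How high is the saddle point for this loss of nitrogen?

Energies are electronic, at B3LYP-D3(BJ)/def2-SVP; the barrier is counted from the minimum at the reactant end of the path; each number in a solvent rests on single points at the gas-phase geometries and is set against the gas phase; 0.5 kcal/mol or less counts as about the same. The calculation gives this step a barrier of 8.6 kcal/mol in the gas phase. The conductor-like model raises the barrier by 2.2 kcal/mol in acetonitrile and raises it by 1.2 kcal/mol in toluene. SMD raises the barrier by 2.8 kcal/mol in acetonitrile and raises it by 1.5 kcal/mol in toluene. The two continuum models part most for acetonitrile: SMD gives a barrier 0.6 kcal/mol higher than the conductor-like model. Charges are IAO charges. The labelled atoms are the four ring carbons C9, C1, C2 and C3 and the two ring nitrogens N5 and N8 as drawn: C9-N8 and C3-N5 break, C9-C1 and C2-C3 each rise to a double bond, C1-C2 drops to a single bond, and N5-N8 rises to a triple bond. At the transition state the labelled atoms bear about as much charge, signs aside, as at the reactant end of the path. In every 100 steps computed alike whose labelled atoms bear about as much charge, signs aside, at the transition state, acetonitrile in the conductor-like model lowers the barrier in 51, raises it in 16 and leaves it about the same in 33: this step belongs to the 16 with the higher barrier; in SMD acetonitrile raises this step's barrier.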